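Let us start with what both paths have on the board: the same two molecules, `FC(F)(F)[C:3]#[N+:8][O-:9]` and `C/[CH:7]=[CH:6]/C=O`. In the molecule with the trifluoromethyl group, C3 bears that group and is triple-bonded to N8, and N8 carries O9. The formal plus stands on N8, the formal minus on O9. In the other molecule, C6 bears the formyl group, C7 bears the methyl group, and C6-C7 is the double bond. Whichever way the two meet, two bonds form, one to C3 and one to O9, and C6-C7 drops to a single bond. The product is a ring of five atoms, made of C3, N8, O9, C6 and C7. In each product C3 is double-bonded to N8, and N8 and O9 remain neighbours in the ring.

The fork lies in which carbon of the double bond goes to which end. On the formyl-bearing carbon at carbon path, `FC(F)(F)[C:3]#[N+:8][O-:9].C/[CH:7]=[CH:6]/C=O>>C[C@H:7]1[O:9][N:8]=[C:3](C(F)(F)F)[C@@H:6]1C=O`, C3-C6 and O9-C7 form. That gives `C[C@H:7]1[O:9][N:8]=[C:3](C(F)(F)F)[C@@H:6]1C=O`, where the carbon with the formyl group is bound to C3. On the formyl-bearing carbon at oxygen path, `FC(F)(F)[C:3]#[N+:8][O-:9].C/[CH:7]=[CH:6]/C=O>>C[C@H:7]1[C:3](C(F)(F)F)=[N:8][O:9][C@@H:6]1C=O`, C3-C7 and O9-C6 form. That gives `C[C@H:7]1[C:3](C(F)(F)F)=[N:8][O:9][C@@H:6]1C=O`, where the carbon with the formyl group is bound to O9.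

We now have three open questions. How far has each new bond come at each transition state? How high is each barrier? And where do the two transition states differ?

We take the transition states in turn. In the calculation, each has a ring of five reacting atoms and in each the formyl group is s-cis to the C6-C7 double bond. We need a scale for the bonds before we read them. The bond orders are of Wiberg's kind, in the IAO basis and the charges are IAO charges, at B3LYP-D3(BJ)/def2-SVP.

We begin with the pairing of C3 to C6 and O9 to C7. C3-C6 has made 27% of its change in bond order at the transition state of the formyl-bearing carbon at carbon path, and O9-C7 has made 24% of its change in bond order.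

Now we swap the partners, pairing C3 with C7 and O9 with C6. C3-C7 has made 32% of its change in bond order at the transition state of the formyl-bearing carbon at oxygen path, and O9-C6 has made 18% of its change in bond order.

Where does this place the saddle points along the way? The transition state is early in both paths.

Now for the heights. What follows is electronic energy at ωB97M-V/def2-TZVP on geometries from B3LYP-D3(BJ)/def2-SVP in the gas phase wherever nothing else is named, with each barrier counted from the separated molecules. Both paths start from the same pair of molecules, and we write their barriers next to each other. The barrier in electronic energy above the separated molecules at ωB97M-V/def2-TZVP//B3LYP-D3(BJ)/def2-SVP in the gas phase on the formyl-bearing carbon at carbon path, 12.6 kcal/mol, and that on the formyl-bearing carbon at oxygen path, 11.7 kcal/mol, are about the same. Written as a gap, the barrier in electronic energy above the separated molecules at ωB97M-V/def2-TZVP//B3LYP-D3(BJ)/def2-SVP in the gas phase of the formyl-bearing carbon at oxygen path and that of the formyl-bearing carbon at carbon path lie 0.9 kcal/mol apart, which counts as about the same.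

Which path do we mark on the board? The formyl-bearing carbon at oxygen path and the formyl-bearing carbon at carbon path lie too close to name a winner.

We turn to the two products, each with its ring closed. The reaction energy in electronic energy between the separate, relaxed molecules of the two sides at ωB97M-V/def2-TZVP//B3LYP-D3(BJ)/def2-SVP in the gas phase on the formyl-bearing carbon at carbon path, -51.5 kcal/mol, and that on the formyl-bearing carbon at oxygen path, -50.7 kcal/mol, are about the same.

Back at the transition states, we look at the charges, beginning with the two atoms of the molecule that carries the trifluoromethyl group. The two paths are about the same in the charge on C3 and the charge on O9, all at the transition state.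

Our attention moves to C6 and C7, the two carbons that swap partners between the paths. The calculation puts a charge of -0.22 e on C6 at the transition state of the formyl-bearing carbon at carbon path beside a charge of -0.03 e on C7. The optimised structure of the other path carries a charge of -0.18 e on C6 at the transition state of the formyl-bearing carbon at oxygen path beside a charge of -0.09 e on C7.

One line remains for the board, the energies at the level that supplied the geometries. The barrier in electronic energy above the separated molecules at B3LYP-D3(BJ)/def2-SVP in the gas phase on the formyl-bearing carbon at carbon path, 7.6 kcal/mol, is higher than that on the formyl-bearing carbon at oxygen path, 6.1 kcal/mol.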